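`Cl[Si:3]Cl.C[SiH:6](C)c1cccc(C(F)(F)F)c1`

The bonds at issue are Si3-Si6, Si3-H6 and Si6-H6, and the labelled reaction shows what happens to each: `Cl[Si:3]Cl.C[SiH:6](C)c1cccc(C(F)(F)F)c1>>C[Si:6](C)(c1cccc(C(F)(F)F)c1)[SiH:3](Cl)Cl`. Si3-Si6 forms and Si3-H6 forms, while Si6-H6 breaks. Si3 carries two chlorine atoms on the left; on the right it carries those two chlorines, H6 and Si6. Si6 keeps its two methyl groups and its benzene ring with the trifluoromethyl group. As drawn, from left to right, this step is an insertion of a silylene into the Si-H bond of a hydrosilane.

How high does the saddle point of this step stand? And once one height is named, what becomes of it when the energy is counted in another way? Unless something else is named, an energy here is an electronic energy at ωB97M-V/def2-TZVP on geometries from B3LYP-D3(BJ)/def2-SVP in the gas phase and a barrier is counted from the separated molecules. Counted this way, the step carries a 12.8 kcal/mol barrier in electronic energy above the separated molecules at ωB97M-V/def2-TZVP//B3LYP-D3(BJ)/def2-SVP in the gas phase.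

The discussion now moves through the kinds of energy, one at a time, for one and the same saddle point. Zero-point energy comes in next, and the step then shows a 13.2 kcal/mol barrier in electronic energy with zero-point energy above the separated molecules at ωB97M-V/def2-TZVP//B3LYP-D3(BJ)/def2-SVP in the gas phase. As a shift, the barrier, counted from the separated molecules, moves by 0.4 kcal/mol when electronic energy with zero-point energy takes the place of electronic energy at B3LYP-D3(BJ)/def2-SVP in the gas phase: the two values count as about the same. For enthalpy, the calculation arrives at a 13.0 kcal/mol barrier in enthalpy above the separated molecules at ωB97M-V/def2-TZVP//B3LYP-D3(BJ)/def2-SVP in the gas phase. Taken as a shift, the barrier, counted from the separated molecules, moves by 0.2 kcal/mol when enthalpy takes the place of electronic energy at B3LYP-D3(BJ)/def2-SVP in the gas phase: the two values count as about the same.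

Free energy is the next kind, and here the same saddle point stands at a 25.2 kcal/mol barrier in free energy (harmonic, 1 atm) above the separated molecules at ωB97M-V/def2-TZVP//B3LYP-D3(BJ)/def2-SVP in the gas phase. The barrier, counted from the separated molecules, rises by 12.4 kcal/mol when free energy (harmonic, 1 atm) takes the place of electronic energy at B3LYP-D3(BJ)/def2-SVP in the gas phase.

The treatment of low modes after Grimme places the entropy of each vibration between that of a harmonic oscillator and that of a free rotor, closer to the rotor the softer the vibration, and it leaves zero-point energy and enthalpy harmonic. With that treatment the step has a 26.5 kcal/mol barrier in free energy (low modes after Grimme, 1 atm) above the separated molecules at ωB97M-V/def2-TZVP//B3LYP-D3(BJ)/def2-SVP in the gas phase.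

The standard state is the remaining choice. With the other standard state, the step comes to a 23.3 kcal/mol barrier in free energy (harmonic, 1 M) above the separated molecules at ωB97M-V/def2-TZVP//B3LYP-D3(BJ)/def2-SVP in the gas phase. The same change, applied to the Grimme treatment, leaves a 24.6 kcal/mol barrier in free energy (low modes after Grimme, 1 M) above the separated molecules at ωB97M-V/def2-TZVP//B3LYP-D3(BJ)/def2-SVP in the gas phase.

The step has a reaction energy of -25.3 kcal/mol in electronic energy between the minima at the two ends of the path at B3LYP-D3(BJ)/def2-SVP in the gas phase. The path shows a reaction energy of -27.2 kcal/mol in electronic energy between the minima at the two ends of the path at ωB97M-V/def2-TZVP//B3LYP-D3(BJ)/def2-SVP in the gas phase.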